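`C[O:5][CH:4](C)[C:2](C)(N)[CH2:3]N`

Four bonds are at stake. C4-C3 forms and C2-O5 forms, while C2-C3 breaks and C4-O5 breaks. The whole change is written as `C[O:5][CH:4](C)[C:2](C)(N)[CH2:3]N>>C[O:5][C:2](C)(N)[CH:4](C)[CH2:3]N`.

What do the drawn structures show? In the reactant `C[O:5][CH:4](C)[C:2](C)(N)[CH2:3]N` the methoxy oxygen O5 is bonded to C4, which also bears a methyl group and a hydrogen. Its neighbour C2 bears a methyl group, an amino group and the aminomethyl carbon C3. In the product `C[O:5][C:2](C)(N)[CH:4](C)[CH2:3]N` the two migrating groups have changed places: O5 is now bonded to C2, and C3 is bonded to C4. The bond that joins C2 and C4 is kept on both sides of the arrow. The reacting atoms C2, C3, C4 and O5 form a ring of four atoms at the transition state.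

Three questions are open. Where on the path does the transition state lie? How high is it? And do the four bonds change as one, or does one of them trail the others?

Two conventions are needed before any figure is read. For the bonding, the bond orders are of Wiberg's kind, in the IAO basis and the charges are IAO charges. For the energies, what follows is electronic energy at B3LYP-D3(BJ)/def2-SVP in the gas phase wherever nothing else is named, with each barrier counted from the minimum at the reactant end of the path.

Where is the top of the path, and where do O5 and C3 stand between their two carbons there? In the calculation, at 39% of the stretch of the path in which the bonds change the electronic energy at B3LYP-D3(BJ)/def2-SVP in the gas phase is 77.5 kcal/mol above the minimum at the reactant end of the path, with C4-C3 at 2.19 Å (bond order 0.33), C2-O5 at 2.44 Å (0.07), C2-C3 at 2.30 Å (0.24), C4-O5 at 2.16 Å (0.21).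

How high is that point as a barrier? The path's own level yields a barrier in electronic energy above the minimum at the reactant end of the path at B3LYP-D3(BJ)/def2-SVP in the gas phase that comes to 77.5 kcal/mol. A single-point energy on the same geometry yields a barrier in electronic energy above the minimum at the reactant end of the path at ωB97M-V/def2-TZVP//B3LYP-D3(BJ)/def2-SVP in the gas phase that comes to 84.8 kcal/mol.

How is such a transition state to be placed between the two ends? Judged by how far the bond changes have come, the transition state is central.

Do the two breaking bonds differ at the top? The computed bond orders say that at the transition state, C4-O5 and C2-C3 are about equally far along.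

What about the two forming bonds, one to carbon and one to oxygen? At the transition state, C2-O5 is less advanced than C4-C3.

Is that difference confined to the top, or does it mark the whole path? As for the sequence, along the path C4-C3 changes before C2-O5. For the oxygen's own two bonds, along the path C2-O5 lags behind C4-O5.

Does this sequence split the path into parts? Along the path the bonds change in one stage.

What remains is the product end, where the thing to look at is the distance from O5 to its new carbon C2, beside the bond that C3 has made to C4. Close to the end, at 99% of the stretch of the path in which the bonds change the electronic energy at B3LYP-D3(BJ)/def2-SVP in the gas phase is 13.7 kcal/mol above the minimum at the reactant end of the path, with C4-C3 at 1.56 Å (bond order 0.96), C2-O5 at 1.75 Å (0.70), C2-C3 at 2.57 Å (0.01), C4-O5 at 2.50 Å (0.01).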